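Which atoms react in this step, and what should I keep in mind about its barrier?

Let us begin with the drawing: `CC(=O)[N-:9][N+:1](C)=[CH2:7].OC[C:5]#[CH:8]>>CC(=O)[N:9]1[N:1](C)[CH2:7][CH:8]=[C:5]1CO`. As drawn, from left to right, this step is a 1,3-dipolar cycloaddition of an azomethine imine to an alkyne.

Now look at what sits on the reacting atoms. The first molecule holds the chain N9, N1, C7. N9 carries a formal negative charge and an acetyl group. N1 carries a formal positive charge and a methyl group, and it is double-bonded to C7, a methylene end with two hydrogens. The second molecule is propargyl alcohol. Its triple bond joins C5 and C8: C5 bears the hydroxymethyl group, and C8 is the alkyne end with one hydrogen. Two bonds form: C7-C8 joins the methylene end to the alkyne end, and N9-C5 joins the nitrogen bearing the acetyl group to the carbon bearing the hydroxymethyl group. C7-N1 drops to a single bond, and C8-C5 drops to a double bond. The product is a ring of five atoms, N9, N1, C7, C8 and C5, with both formal charges gone.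

A barrier is counted from the separated molecules; every barrier here is an electronic energy at B3LYP-D3(BJ)/def2-SVP; nothing was optimised in a solvent model: the gas-phase geometries are kept, and the energy in such a model is computed on them as they are. This step's barrier stands at 4.2 kcal/mol in a conductor-like polarizable continuum model of acetonitrile and at 2.8 kcal/mol in the SMD (solvation model based on density) continuum model of acetonitrile, a shift of -1.4 kcal/mol with the change of model. Among the steps counted for the class, 207 in all, eight of ten shifts lie from -1.3 kcal/mol to -0.3 kcal/mol, around a median of -0.7 kcal/mol; this step, itself counted, lies below that span. Should a further step of the class come up, the estimate of the barrier in the SMD model of acetonitrile is the value in the conductor-like model of acetonitrile less 0.7 kcal/mol, the margin being 0.6 kcal/mol (so far does the span reach from its median); no error of a continuum model is in that margin, only the spread of the shift; at 0.6 kcal/mol the margin is over half of the median's 0.7 kcal/mol: the rule says which way the barrier shifts rather than how far. For the step at hand, 4.2 kcal/mol less 0.7 kcal/mol gives 3.5 kcal/mol; computed in the SMD model of acetonitrile, the barrier is 2.8 kcal/mol; the gap, 0.7 kcal/mol, lies outside the margin; had nothing been taken off, 1.4 kcal/mol would lie between the two.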